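`O=[C:1]1[CH:5]=[C:2](c2ccccc2)[C@H:7]1C(F)(F)F>>O=[C:1]=[CH:5]/[C:2](c1ccccc1)=[CH:7]/C(F)(F)F`

`CC(=O)O[C@@H:7]1[C:1](=O)[CH:5]=[C:2]1c1ccccc1>>CC(=O)O/[CH:7]=[C:2](\c1ccccc1)[CH:5]=[C:1]=O`

Taken from left to right as drawn, the one reaction is an electrocyclic ring opening of a cyclobutenone to a vinylketene and so is the other.

The trifluoromethyl member and the acetoxy member have the same carbon framework on the left-hand side: a four-membered ring running C1, C5, C2, C7. C1 is a carbonyl carbon, C2 bears a phenyl ring, and C5 and C7 each bear one hydrogen. The ring holds one carbon-carbon double bond, C5-C2, and C7 is the one ring atom with four single bonds. Each right-hand side is an open chain running from the carbonyl oxygen through C1, C5 and C2 to C7. The change of bonds is the same in both reactions. The C1-C7 bond breaks and the ring is gone. C1-C5 rises to a double bond, and C1 then carries two double bonds, one to oxygen and one to C5. C2-C7 rises to a double bond. C5-C2 drops to a single bond. The one group that is changed stands on C7. In the trifluoromethyl member it is a trifluoromethyl group, joined through its carbon; in the acetoxy member it is an acetoxy group, joined through its singly bonded oxygen. C7 is itself an atom whose bonds change. On the left-hand side the group sits directly on this ring carbon, which is bonded to C1 and C2. On the right-hand side it sits directly on the same carbon, now doubly bonded to C2 and detached from C1.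

Neither the kind of energy nor the medium changes: each number is an electronic reaction energy in the gas phase; structures are not part of the comparison: reactants and products are those optimised at B3LYP-D3(BJ)/def2-SVP for both levels; one definition serves both members: right-hand side less left-hand side, taken between the reactant and the product, each at its lowest located minimum; lower means further towards the negative; at 1.0 kcal/mol or less apart, two reaction energies are too close to call.

The trifluoromethyl member's reaction energy at B3LYP/def2-SVP amounts to 4.6 kcal/mol, the acetoxy member's to 1.3 kcal/mol; the acetoxy member's reaction energy is the lower of the two, by 3.3 kcal/mol.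

Taken at B3LYP-D3(BJ)/def2-SVP, the reaction energy is 4.1 kcal/mol in the trifluoromethyl member's case and 1.0 kcal/mol in the acetoxy member's: a difference of 3.1 kcal/mol, and the acetoxy member lies lower.

The difference, the acetoxy member's reaction energy less the trifluoromethyl member's, is what a formal exchange would cost or give: the acetoxy member's reaction forwards together with the trifluoromethyl member's backwards.

The trifluoromethyl member's reaction energy shifts by -0.5 kcal/mol between B3LYP/def2-SVP and B3LYP-D3(BJ)/def2-SVP; the acetoxy member's shifts by -0.3 kcal/mol; the difference between the two changes by 0.2 kcal/mol, from -3.3 kcal/mol to -3.1 kcal/mol.

From 307 reactions of this class 350 pairs were formed and counted: the median sizes are 0.6 kcal/mol for the shift of a reaction energy and 0.4 kcal/mol for the change of a difference; in eight pairs out of ten the change stays at 0.8 kcal/mol or less; of 253 pairs with a lower member at B3LYP/def2-SVP, that member is still the lower at B3LYP-D3(BJ)/def2-SVP in 238, the other one in none, and the call is too close in 15; this pair was itself counted.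

Given a further pair from this class, the difference at B3LYP-D3(BJ)/def2-SVP can be put equal to the one at B3LYP/def2-SVP, a rule that is off by 0.8 kcal/mol or less eight times out of ten; in 238 of the 253 ranked pairs the lower member stays the same; the 0.4 kcal/mol of a difference compares with 0.6 kcal/mol for a reaction energy on its own: larger, though not double; the accuracy of either level is not what these counts test.

This pair: a change of 0.2 kcal/mol in the difference, within the 0.8 kcal/mol that covers eight pairs in ten; the acetoxy member stays the lower member, at B3LYP/def2-SVP and at B3LYP-D3(BJ)/def2-SVP.

How often such an estimate holds was counted on some computed cases of the class; for further cases it may hold less often.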